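Which bonds have to be made and broken in `CC[C:3](=[O:4])/[C:5](C1CC1)=[C:9](/C)[O:1][C:6](C)=O>>CC/[C:3]([O:4][C:6](C)=O)=[C:5](\C1CC1)[C:9](C)=[O:1]`? O4-C6 has to form, and O1-C6 has to break. As drawn, from left to right, this step is a 1,5-shift of an acyl group between the two oxygens of an enol ester of a 1,3-dicarbonyl compound.

Take the reactant, `CC[C:3](=[O:4])/[C:5](=[C:9](/C)[O:1][C:6](C)=O)C1CC1`, and walk along its chain with me. Start at C3 and you find a carbonyl carbon: it bears an ethyl group, it is doubly bonded to O4, and it is singly bonded to C5. What does C5 carry? You see a cyclopropyl group, and C5 is doubly bonded to C9. C9 bears a methyl group and O1. O1 is the ester oxygen, with one single bond to C9 and one to C6. And what is C6? It is the carbonyl carbon of an acetyl group, with its own doubly bonded oxygen and its own methyl group. Now look at the five atoms O4, C3, C5, C9 and O1: they form an unbranched path through the molecule, and C6 is attached at the O1 end.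

What is new in `CC/[C:3]([O:4][C:6](C)=O)=[C:5](/[C:9](C)=[O:1])C1CC1`? C6 now sits at the other end of that path, and O4-C6 is the new bond. C3-C5 rises to a double bond, and O4-C3 drops to a single bond. C5-C9 drops to a single bond, and C9-O1 rises to a double bond. C3 now bears the ethyl group and the ester oxygen O4, while C9 is a carbonyl carbon bearing its methyl group. The cyclopropyl group stays on C5.

Geometries from B3LYP-D3(BJ)/def2-SVP; on them electronic energies in the gas phase, barriers from the reactant at its lowest located minimum. 16.3 kcal/mol at M06-2X/def2-TZVP, 14.2 kcal/mol at ωB97M-V/def2-TZVP: this step's barrier moves by -2.1 kcal/mol between the two. The 160 steps of its class computed alike show -2.1 kcal/mol in the median for that change, eight of ten between -2.6 kcal/mol and -1.7 kcal/mol: this step lies inside that span. Add the class's median to a barrier at M06-2X/def2-TZVP: in eight of ten or more of these steps the sum lay within 0.5 kcal/mol of the barrier at ωB97M-V/def2-TZVP; on a next step of the class allow for as much. For this step too the sum came within the allowance: 14.2 kcal/mol, 0.0 kcal/mol from its barrier at ωB97M-V/def2-TZVP.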